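The heavy atoms of the bonds to make and break carry their labels in the drawing: `[BH3-:4][NH3+:9].C[Si](C)(C)C[N:8]=[CH2:1]>>[BH2:4][NH2:9].C[Si](C)(C)C[NH:8][CH3:1]`. The step drawn here, read from left to right, is a transfer of two hydrogens from an amine borane to an imine. H9-N8 and H4-C1 are the new bonds on the product side; H9-N9 and B4-H4 are gone. On the left stands the amine borane, with B4 carrying three hydrogens, H4 among them, and N9 carrying three, H9 among them; B4 is drawn with a formal minus charge and N9 with a formal plus. Its partner is the imine, whose methylene end C1 is doubly bonded to N8, and N8 carries the trimethylsilylmethyl group. H9 passes from N9 to N8, and H4 passes from B4 to C1. C1-N8 drops to a single bond. On the right stand two molecules: the aminoborane, with two hydrogens left on each of B4 and N9 and no formal charges as drawn, and the amine, where N8 now bears the former H9 and C1 has become a methyl group carrying the former H4. The two levels differ in how the energy is computed, not in the structures: the geometries are those of B3LYP-D3(BJ)/def2-SVP; the comparison is of electronic energies in the gas phase; reaction energies are differences between the separate, relaxed molecules of the two sides. This step's reaction energy is -30.4 kcal/mol at M06-2X/def2-TZVP and -29.5 kcal/mol at ωB97M-V/def2-TZVP: the reaction energy shifts by +0.9 kcal/mol. Among the 127 steps counted for this class, the median shift is +1.2 kcal/mol, with eight of ten between +0.8 kcal/mol and +1.6 kcal/mol; this step is among those counted and lies inside that span. Given a further step of the class, its reaction energy at M06-2X/def2-TZVP plus 1.2 kcal/mol stands for the one at ωB97M-V/def2-TZVP, with a margin of 0.4 kcal/mol (how far that span reaches from its median); that margin is on the change of level alone. For this step the rule yields -30.4 kcal/mol plus 1.2 kcal/mol, that is -29.2 kcal/mol; at ωB97M-V/def2-TZVP the calculation gives -29.5 kcal/mol; the two values lie 0.3 kcal/mol apart, inside the margin.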